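`COC(=O)OC[C:8]#[CH:5].C[S:6][OH:1]`

Bonds to make and break, for my own reference: C5-H1 and C8-S6 form and O1-H1 breaks, in `COC(=O)OC[C:8]#[CH:5].C[S:6][OH:1]>>COC(=O)OC[C:8](=[CH2:5])[S@@:6](C)=[O:1]`. The step drawn here, read from left to right, is a syn addition of a sulfenic acid to an alkyne over five centres, giving the vinyl sulfoxide. One partner is the alkyne `[CH:5]#[C:8]COC(=O)OC`. It is a terminal alkyne: C5 is the end carbon and carries one hydrogen, and C8 is the inner carbon and carries a methylene group. That methylene group is joined to an oxygen of a methyl carbonate. The other partner is the sulfenic acid `C[S:6][OH:1]`, in which S6 carries a methyl group and O1, and O1 carries H1. The reacting atoms number five: C5 and C8 belong to the alkyne, while S6, O1 and H1 belong to the acid. The new carbon-sulfur bond, C8-S6, stands at the inner carbon, the one with the methylene group. The new C5-H1 stands at the end carbon. In the product `[CH2:5]=[C:8](COC(=O)OC)[S@@:6](C)=[O:1]`, C5-C8 is drawn as a double bond where the alkyne has a triple bond, and C5 now bears two hydrogens, the former H1 among them. S6 now bears the methyl group, C8 and O1, with the sulfur-oxygen bond drawn double, and it is drawn as a stereocentre. The two barriers told here count from the separated molecules; in this class two molecules meet at the saddle point; all at B3LYP-D3(BJ)/def2-SVP, geometries and harmonic frequencies too, as ideal gases at 298.15 K and 1 atm each. A free energy of activation holds more than the electronic barrier: the changes in zero-point energy and thermal enthalpy, and the entropy change times minus the temperature. This step's correction, +11.3 kcal/mol, is the barrier in free energy, 15.7 kcal/mol, less the electronic barrier, 4.4 kcal/mol. Taken alone the entropy term amounts to +13.2 kcal/mol; joining two freely moving molecules into one unit at the saddle point trades translation and rotation for vibration. The median of the corrections over 338 counted steps of this class is +10.7 kcal/mol; between +9.4 kcal/mol and +12.2 kcal/mol lie four of five; the step told here lies inside that range. Add 10.7 kcal/mol to a further step's electronic barrier to estimate its barrier in free energy; of the class's counted steps at least four in five lay within the margin, 1.5 kcal/mol. Applied here the rule yields 15.1 kcal/mol, the calculation 15.7 kcal/mol; that leaves 0.6 kcal/mol, which is inside the margin.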